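`CC(C)[N+:9](O)([O-:6])[CH3:5]`

You asked: how much does the group on N9 change the barrier of this methyl shift, and what else changes along with it?

Let us start with what sits on the reacting atoms, taking the isopropyl member as our drawing: `CC(C)[N+:9](O)([O-:6])[CH3:5]>>CC(C)[N:9](O)[O:6][CH3:5]`. In the reactant `CC(C)[N+:9]([CH3:5])([O-:6])O`, N9 carries four groups: the methyl carbon C5, the oxygen O6, a hydroxyl group and the isopropyl group. N9 bears a formal positive charge and O6 a formal negative one. In the product `[CH3:5][O:6][N:9](O)C(C)C`, O6 stands between N9 and C5, and both formal charges are gone. So C5-O6 forms and C5-N9 breaks. At the transition state C5, N9 and O6 form a ring of three atoms. The hydroxyl group stays on N9 throughout, and so does the group that varies.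

That varied group is bonded directly to N9, the atom the methyl leaves, in all four members. They fall into two pairs as drawn. In the isopropyl member and the tert-butyl member `CC(C)(C)[N+:9]([CH3:5])([O-:6])O`, the carbon on N9 has single bonds alone, to two and three methyl groups respectively. In the vinyl member `C=C[N+:9]([CH3:5])([O-:6])O` and the carbamimidoyl member `[H]/N=C(/N)[N+:9]([CH3:5])([O-:6])O`, the carbon on N9 carries a double bond, to carbon in the first and to nitrogen in the second.

Now, what would one expect from these drawings alone? The forecaster reasoned that any group able to stabilize a nitrogen taking on a lone pair or an unpaired electron should lower the barrier. It reasoned that anything burdening the reactant's cationic nitrogen should lower the barrier too. The forecaster expected that the vinyl member would have the lowest barrier, since a nitrogen next to a carbon-carbon double bond should gain from allylic delocalization. The forecaster expected that the carbamimidoyl member would come second. It reasoned that the carbon-nitrogen double bond could also delocalize the nitrogen's electrons, though less effectively. It thought that this group would pull electron density from N9 as well. The forecaster judged that the isopropyl and tert-butyl groups could offer no conjugation. The forecaster reasoned that a tert-butyl group would pack the reactant's nitrogen tightly, and that loosening the methyl would relieve this. With its milder branching, the isopropyl member would come last.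

Time to put numbers on this. Energies are given in electronic energy at ωB97M-V/def2-TZVP//B3LYP-D3(BJ)/def2-SVP in the gas phase, unless something else is named, and a barrier is counted from the minimum at the reactant end of the path.

On the ordering of the four members, the blind forecast that the barriers would rise in the order the vinyl member, the carbamimidoyl member, the tert-butyl member and the isopropyl member holds as far as the calculation tells them apart: in rising order of the barrier in electronic energy above the minimum at the reactant end of the path at ωB97M-V/def2-TZVP//B3LYP-D3(BJ)/def2-SVP in the gas phase: the vinyl member, 62.9 kcal/mol; the carbamimidoyl member, 64.3 kcal/mol; the tert-butyl member, 66.0 kcal/mol, and the isopropyl member, 66.7 kcal/mol, about the same. The spread over the series comes to a range of 3.8 kcal/mol between the lowest and the highest value of the barrier in electronic energy above the minimum at the reactant end of the path at ωB97M-V/def2-TZVP//B3LYP-D3(BJ)/def2-SVP in the gas phase in the series.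

Next, let us take other quantities one at a time, beginning with N9 itself, the atom that carries the varied group. The charges are IAO charges and the bond orders are of Wiberg's kind, in the IAO basis, at B3LYP-D3(BJ)/def2-SVP. In rising order of the charge on N9 at the transition state: the carbamimidoyl member, 0.19 e, and the tert-butyl member, 0.20 e, and the isopropyl member, 0.21 e, about the same; the vinyl member, 0.24 e.

Now move to the methyl carbon and the oxygen that receives it. The isopropyl member carries a charge of -0.14 e on C5 at the transition state of the isopropyl member and a charge of -0.55 e on O6. The carbamimidoyl member carries a charge of -0.13 e on C5 at the transition state of the carbamimidoyl member and a charge of -0.54 e on O6.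

How far has the change come at the saddle point? The transition state is central in all four members. In the isopropyl step, the two forming and breaking bonds have made 42% of their change in bond order on average at the transition state of the isopropyl member. In the vinyl step, the two forming and breaking bonds have made 41% of their change in bond order on average at the transition state of the vinyl member. For the tert-butyl step, the two forming and breaking bonds have made 43% of their change in bond order on average at the transition state of the tert-butyl member. For the carbamimidoyl step, the two forming and breaking bonds have made 42% of their change in bond order on average at the transition state of the carbamimidoyl member.

And how evenly do the two bonds change? The calculation finds a synchronicity of 0.87 at the transition state of the isopropyl member and a synchronicity of 0.84 at the transition state of the vinyl member. Beside these stand a synchronicity of 0.87 at the transition state of the tert-butyl member and a synchronicity of 0.83 at the transition state of the carbamimidoyl member.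

The remaining quantity belongs to the two ends of each path. For the isopropyl step, there is a reaction energy for the isopropyl member of -4.4 kcal/mol in electronic energy between the minima at the two ends of the path at ωB97M-V/def2-TZVP//B3LYP-D3(BJ)/def2-SVP in the gas phase. Beside that stands a reaction energy for the vinyl member of -7.5 kcal/mol in electronic energy between the minima at the two ends of the path at ωB97M-V/def2-TZVP//B3LYP-D3(BJ)/def2-SVP in the gas phase. Then comes a reaction energy for the tert-butyl member of -4.1 kcal/mol in electronic energy between the minima at the two ends of the path at ωB97M-V/def2-TZVP//B3LYP-D3(BJ)/def2-SVP in the gas phase. The fourth value is a reaction energy for the carbamimidoyl member of -5.4 kcal/mol in electronic energy between the minima at the two ends of the path at ωB97M-V/def2-TZVP//B3LYP-D3(BJ)/def2-SVP in the gas phase.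

Does the reaction energy go along with the barrier here?

Among the four members, in every pair that differs in both, the lower barrier in electronic energy above the minimum at the reactant end of the path at ωB97M-V/def2-TZVP//B3LYP-D3(BJ)/def2-SVP in the gas phase goes with the lower reaction energy between the minima at the two ends of the path; in one further pair the barrier differs though the reaction energy does not.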